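A: Begin with what the forecaster could see: the two drawn structures, the list of bonds that change, and the questions. It saw no number of any calculation. The reactant is `C=[CH:8][N:5](N)/[C:6](N)=[CH:2]\C`, the product `C=[CH:8][CH:2](C)/[C:6](N)=[N:5]/N`.

B: Read the drawings for me.

A: In the reactant the vinyl carbon C8 is bonded to N5, N5 is bonded to C6, and C6 is doubly bonded to C2. In the product C8 is bonded to C2. C8-N5 breaks and C2-C8 forms. C2-C6 drops to a single bond and C6-N5 rises to a double bond. The four atoms C8, N5, C6 and C2 make up the ring of the transition state.

B: What did the forecaster make of that ring?

A: The forecaster reasoned that a shift of a vinyl group within a four-membered ring is electronically disfavoured, so it expected the climb to be costly. It thought the two amino groups would help by feeding electron density toward C2. It also expected the amino group on C6 to support the new carbon-nitrogen double bond. The forecaster judged that this help would be partial.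

B: And the look of the saddle point?

A: The forecaster expected the product to lie below the reactant. It reasoned that the new carbon-carbon bond and the carbon-nitrogen double bond should be worth more than what is given up. From there it guessed a central transition state, and it expected both changing bonds to be stretched, with the breaking one a little further gone than the forming one.

B: Then the geometry as calculated, please.

A: The saddle point shows lengths of 1.54 Å for C8-N5 and 1.87 Å for C2-C8 at the transition state.

B: Lengths alone leave open how far each bond has changed. What counts as a bond order here?

A: A word on definitions: bond orders are Wiberg bond orders in the IAO basis and charges are IAO charges, at B3LYP-D3(BJ)/def2-SVP on the data set's geometries. At the saddle point the calculation gives a C8-N5 bond order of 0.80 at the transition state and a C2-C8 bond order of 0.61. For the two bonds of the backbone it gives a C2-C6 bond order of 1.05 and a C6-N5 bond order of 1.46.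

B: As shares of the change?

A: On each bond's share: C8-N5 stands at 23% of its change in bond order, and C2-C8 stands at 60% of its change in bond order. At the transition state, C8-N5 is less advanced than C2-C8. The forecaster's guess that the breaking bond would be a little further gone than the forming one does not hold. On average the two forming and breaking bonds stand at 41% of their change in bond order at the transition state.

B: Now the energies. What is the convention?

A: For all that comes now: unless something else is named, an energy here is an electronic energy at B3LYP-D3/TZVP in the gas phase, and a barrier is counted from the reactant as the data set optimised it on its own. Bond orders and charges are ours, at B3LYP-D3(BJ)/def2-SVP on the geometries of the RGD1 data set; the energies are that set's own, at B3LYP-D3/TZVP; the set assigned the saddle point to this reaction with a trained classifier, and it reports no path followed from it at a DFT level. The data set lists this step in the opposite direction: the side told here as the reactant is the one that it lists as the product, and the barrier told here is counted from the data set's own energies of the saddle point and of that side.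

B: How high is the climb?

A: The calculation gives a 50.0 kcal/mol barrier in electronic energy at B3LYP-D3/TZVP in the gas phase (above the reactant as the data set optimised it on its own).

B: And the two sides against each other?

A: The calculation gives a reaction energy in electronic energy at B3LYP-D3/TZVP in the gas phase (between the molecules of the two sides, each as the data set optimised it on its own) that comes to -15.6 kcal/mol. For the way back it gives a 65.6 kcal/mol reverse barrier in electronic energy at B3LYP-D3/TZVP in the gas phase (above the product as the data set optimised it on its own).

B: Then the verdicts, item by item. The barrier?

A: On the barrier: the blind forecast of 42.0 kcal/mol for the barrier in electronic energy at B3LYP-D3/TZVP in the gas phase (above the reactant as the data set optimised it on its own) was 8.0 kcal/mol too low.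

B: The character of the saddle point?

A: On its position: the blind forecast that the transition state would be central holds: this is a central transition state.

B: The breaking bond?

A: On its length: the blind forecast of 2.00 Å for C8-N5 at the transition state was 0.46 Å too long.

B: And the forming bond?

A: On its length: the forecast of 2.15 Å for C2-C8 was 0.28 Å too long.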